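`N#CC[N:9]=[N+:1]=[N-:8].C1C[CH:5]=[C:6](C2OCCO2)C1`

The bonds to be made are N9-C6 and N8-C5, and a sceptic starts by reading them off the drawing rather than taking them on trust: `N#CC[N:9]=[N+:1]=[N-:8].C1C[CH:5]=[C:6](C2OCCO2)C1>>N#CC[N:9]1[N:1]=[N:8][C@H:5]2CCC[C@@:6]12C1OCCO1`.

As drawn, from left to right, this step is a 1,3-dipolar cycloaddition of an azide to an alkene.

Check the atoms one at a time. N9 is the azide nitrogen that carries the methylene group, and that methylene group carries the cyano group. N1 is the central nitrogen, formally positive, and N8 is the terminal nitrogen, formally negative. In the other reactant, C5 bears one hydrogen and C6 bears the ring with two oxygens, and the double bond C6-C5 lies inside a carbocycle. That carbocycle has five members, and it stays intact in the drawing of the product.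

Read the labels twice: it is N9, the substituted end, that is drawn bonded to C6, the carbon with the oxygen ring, and N8, the bare end, that is drawn bonded to C5. On the product side, C6-C5 drops to a single bond and N9-N1 drops to a single bond. The new ring closes through N9, N1, N8, C5 and C6, five atoms in all, and shares C5 and C6 with the carbocycle. In the product, C5 and C6 are drawn as stereocentres.

Energies and distances need a calculation. For what comes, unless the sentence names something else, read every energy as electronic energy at B3LYP-D3(BJ)/def2-SVP in the gas phase and every barrier as measured from the complex of the two partners. By bond order is meant the Wiberg bond order in the IAO basis, by charge the IAO charge.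

Now take N9-C6 and N8-C5 themselves. How long are they on the way up? 26% into the stretch of the path in which the bonds change, the electronic energy at B3LYP-D3(BJ)/def2-SVP in the gas phase stands at 14.9 kcal/mol above the complex of the two partners; N9-C6 is 2.36 Å long (bond order 0.15), N8-C5 is 2.31 Å long (0.19).

Where, then, does the transition state lie? The transition state lies at 40% of the stretch of the path in which the bonds change.

How high is it? The climb comes out as a 16.4 kcal/mol barrier in electronic energy above the complex of the two partners at B3LYP-D3(BJ)/def2-SVP in the gas phase. Beside it stands a 20.7 kcal/mol barrier in electronic energy above the complex of the two partners at ωB97M-V/def2-TZVP//B3LYP-D3(BJ)/def2-SVP in the gas phase.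

Along the path the bonds change in one stage.

And how far have N9-C6 and N8-C5 changed at that saddle point? The two forming bonds have made 32% of their change in bond order at the transition state, on average: by that measure (under 40% early, over 60% late) it is early; where it lies on the way, in per cent of the stretch, is another measure.

What of N9-C6 and N8-C5 on the way down? 98% into the stretch of the path in which the bonds change, the electronic energy at B3LYP-D3(BJ)/def2-SVP in the gas phase stands at 15.8 kcal/mol below the complex of the two partners; N9-C6 is 1.63 Å long (bond order 0.86), N8-C5 is 1.52 Å long (0.96). The point at 98% of that stretch is not the path's end: its energy stands 11.4 kcal/mol above the minimum at the product end of the path. The calculation assigns the step a -27.2 kcal/mol reaction energy in electronic energy between the minima at the two ends of the path at B3LYP-D3(BJ)/def2-SVP in the gas phase.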